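The groups on the reacting atoms can be read straight off the drawing: `[H]/N=[CH:2]/[C@@H:3](N)[CH2:1]C>>C/[CH:1]=[CH:3]/N.N=[CH2:2]`. This step is classed by the bonds that change in it: a carbon-hydrogen bond forms, a carbon-carbon bond breaks, a carbon-hydrogen bond breaks and a carbon-carbon single bond becomes a double bond; the other members are steps that start from one molecule, taken from two public data sets and computed anew, that share this pattern. The sorting looks at the changing bonds and at which of them share an atom, at nothing beyond in the molecule; the members hold up to 10 non-hydrogen atoms. The starting molecule, `[H]/N=[CH:2]/[C@@H:3](N)[CH2:1]C`, is a short open chain. C3 is the stereocentre: it carries an amino group and one hydrogen, and it stands between the two other reacting carbons. On one side lies C2, the carbon of an imine, with a double bond to a nitrogen that carries one hydrogen; C2 has one hydrogen of its own. On the other side lies C1, a methylene carbon with a methyl group on it, and H1 is one of its two hydrogens. In the step, H1 leaves C1 and goes over to C2: the C1-H1 bond breaks and the C2-H1 bond forms. The C3-C2 bond breaks in the same step, and C3-C1 rises to a double bond. At the saddle point C1, C3, C2 and H1 form a ring of four atoms. One product, `C/[CH:1]=[CH:3]/N`, has the new double bond between C1 and C3, with the methyl group on C1 and the amino group on C3. The other, `[CH2:2]=N`, is methanimine: C2 now bears the former H1 beside its own hydrogen. Both barriers are electronic energies in the gas phase, counted from the minimum at the reactant end of the path, on geometries from B3LYP-D3(BJ)/def2-SVP. This step's barrier is 82.1 kcal/mol at B3LYP/def2-SVP and 81.8 kcal/mol at B3LYP-D3(BJ)/def2-SVP: it moves by -0.3 kcal/mol. In its class, 309 steps computed alike, the same change comes to -0.2 kcal/mol in the median and to between -0.6 kcal/mol and +0.3 kcal/mol in eight of ten: this step lies inside that span. In the median the class hardly moves, by -0.2 kcal/mol: what matters is the allowance; take the barrier at B3LYP/def2-SVP of a next step computed alike and add the median of its class; the barrier at B3LYP-D3(BJ)/def2-SVP should lie within 0.5 kcal/mol of that: of the steps counted, eight of ten or more bear that out. With nothing added this step's barriers at B3LYP/def2-SVP and at B3LYP-D3(BJ)/def2-SVP lie 0.3 kcal/mol apart; adding the median gives 81.9 kcal/mol and leaves 0.1 kcal/mol: within the allowance. This step is itself among the 309 steps counted.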